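The forecaster reasoned at first sight that the negatively charged oxygen would reach over to a hydrogen on the methyl carbon while the bond from nitrogen to the ring carbon let go. The reactant is `[CH3:3][C:1]1([N+:2](C)(C)[O-:5])CCCC1`, and it holds a five-membered carbon ring. One ring carbon, C1, bears the methyl carbon C3 and the nitrogen N2. N2 carries two further methyl groups and the oxygen O5, with a formal positive charge on N2 and a formal negative charge on O5. Written with its labels, the step is `C[N+:2](C)([C:1]1([CH3:3])CCCC1)[O-:5]>>C1CC[C:1](=[CH2:3])C1.C[N:2](C)[OH:5]`. H3-O5 forms, H3-C3 breaks, C1-N2 breaks, and C3-C1 rises to a double bond.

The forecaster expected positive character to build on C1 as the bond to nitrogen stretched, since a fully substituted centre should carry that charge well. That effect should lower the barrier and should push the C1-N2 distance further out at the transition state. The forecaster reasoned that taking a hydrogen from an unactivated methyl group would cost something, but that the oxygen would serve as a strong internal base. The hydrogen transfer within the cyclic arrangement was thought to be geometrically easy. The forecaster concluded that these effects together would fix the height of the barrier. It expected C1-N2 to be well stretched and H3-C3 to be noticeably but incompletely broken. The new H3-O5 bond should be part-formed, and the structure should sit midway between reactant and products.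

Heights come first. Barriers are counted from the reactant at its lowest located minimum; unless something else is named they are given in electronic energy, in the gas phase, at ωB97M-V/def2-TZVP//B3LYP-D3(BJ)/def2-SVP. Across the functionals examined, on the geometries optimised at B3LYP-D3(BJ)/def2-SVP, the saddle point's and those of the minima on both sides, the barrier in electronic energy above the reactant at its lowest located minimum in the gas phase comes to 21.8 kcal/mol at B3LYP-D3(BJ)/def2-SVP, 32.1 kcal/mol at M06-2X/def2-TZVP, 23.6 kcal/mol at PBE0-D3(BJ)/def2-SVP, 25.8 kcal/mol at PBE0-D3(BJ)/def2-TZVP and 31.2 kcal/mol at ωB97M-V/def2-TZVP. The blind forecast of 27.0 kcal/mol for the barrier in electronic energy above the reactant at its lowest located minimum at ωB97M-V/def2-TZVP//B3LYP-D3(BJ)/def2-SVP in the gas phase lies 4.2 kcal/mol under the calculated value. The overall balance of the step is a reaction energy in electronic energy between the separate, relaxed molecules of the two sides at ωB97M-V/def2-TZVP//B3LYP-D3(BJ)/def2-SVP in the gas phase that comes to 7.5 kcal/mol.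

The saddle point on this path is characterised by a single imaginary frequency of 935i cm-1. H3-O5 makes up 55% of the stretching of the three forming and breaking bonds in the imaginary mode, H3-C3 makes up 44% of the stretching of the three forming and breaking bonds in the imaginary mode and C1-N2 makes up 1% of the stretching of the three forming and breaking bonds in the imaginary mode.

The geometry can now be taken bond by bond. On the carbon that gives up the hydrogen, the optimised structures have an H3-C3 distance of 1.10 Å at the reactant end of the path and an H3-C3 distance of 1.30 Å at the transition state. The forecast of 1.35 Å for H3-C3 is 0.05 Å longer than the calculated value and counts as a hit. The link between ring carbon and nitrogen shows a C1-N2 distance of 1.56 Å at the reactant end of the path and a C1-N2 distance of 2.17 Å at the transition state. The forecast of 2.10 Å for C1-N2 is 0.07 Å shorter than the calculated value and counts as a hit. The hydrogen's new partner stands at an H3-O5 distance of 1.29 Å and then at an H3-O5 distance of 0.97 Å at the product end of the path.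

How far has each bond come at the saddle point? By bond order is meant the Wiberg bond order in the IAO basis, by charge the IAO charge, at B3LYP-D3(BJ)/def2-SVP. The structure carries an H3-O5 bond order of 0.39 at the transition state, an H3-C3 bond order of 0.51 and a C1-N2 bond order of 0.36, and the carbon-carbon link has a C3-C1 bond order of 1.32. The bond order of H3-C3 at the transition state, 0.51, is larger than that of C1-N2, 0.36. Around the oxygen, the calculation has a charge of -0.72 e on O5 at the reactant end of the path and a charge of -0.50 e on O5 at the transition state. The nitrogen carries a charge of 0.28 e on N2 at the reactant end of the path and a charge of 0.10 e on N2 at the transition state. Expressed as progress, H3-O5 stands at 46% of its change in bond order, and H3-C3 stands at 47% of its change in bond order. H3-C3 and H3-O5 are about equally far along at the transition state. C1-N2 stands at 58% of its change in bond order at the transition state. On average the three forming and breaking bonds stand at 50% of their change in bond order. The blind forecast that the transition state would be central holds: the transition state is central.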